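Draw the two partners and start with what sits on the atoms that react. The parent reaction is `O=c1o[cH:6][cH:9][cH:3][cH:2]1.[CH:1]#[CH:5]>>O=C1O[C@H:6]2[CH:9]=[CH:3][C@@H:2]1[CH:1]=[CH:5]2`. The ring partner, `O=c1[cH:2][cH:3][cH:9][cH:6]o1`, is a six-membered lactone. C2 sits next to the carbonyl carbon and C6 sits on the ring oxygen, with C3 and C9 between them. The alkyne supplies C1 and C5, each with a hydrogen in the parent. Two bonds form, C2-C1 and C6-C5. In the drawing, C3-C9 rises to a double bond, while C2-C3 and C9-C6 drop to single bonds and C1-C5 drops from a triple to a double bond. The product has the lactone as a bridge across a new six-membered carbon ring.

The second member takes `[CH:5]#[C:1]c1ncco1` as its alkyne. The one change is an oxazol-2-yl group in place of the hydrogen on C1. That group stands directly on a carbon that takes on a new bond, C2-C1, and C5 keeps its hydrogen. The lactone partner is the same in both.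

The forecaster reasoned that the bare alkyne would be a weak partner in either direction. The forecaster argued that an oxazol-2-yl ring on C1 would pull electron density out of the alkyne and leave C5 as the electrophilic end. That end should pair with C6, the carbon on the ring oxygen, which the forecaster mistakenly pictured as electron-rich (C6 is in fact the electron-poor end of the diene, and C2 the electron-rich one). The ring should also spread out the partial charges building up at C1 in a way the parent alkyne could not. The forecaster expected the oxazol-2-yl member to have the lower barrier and guessed a size for the gap.

Unless something else is named, an energy here is an electronic energy at ωB97M-V/def2-TZVP on geometries from B3LYP-D3(BJ)/def2-SVP in the gas phase, and a barrier is counted from the separated molecules. On the direction of the effect, the blind forecast that the oxazol-2-yl member would have the lower barrier holds: the barrier in electronic energy above the separated molecules at ωB97M-V/def2-TZVP//B3LYP-D3(BJ)/def2-SVP in the gas phase for the hydrogen member, 23.3 kcal/mol, is higher than that for the oxazol-2-yl member, 21.2 kcal/mol. For the size, the blind forecast of 3.0 kcal/mol for the gap by which the oxazol-2-yl member would lie below the other, both barriers taken in electronic energy above the separated molecules at ωB97M-V/def2-TZVP//B3LYP-D3(BJ)/def2-SVP in the gas phase, came out 0.9 kcal/mol too large, which counts as a hit. In the calculation, the barrier in electronic energy above the separated molecules at ωB97M-V/def2-TZVP//B3LYP-D3(BJ)/def2-SVP in the gas phase of the oxazol-2-yl member lies 2.1 kcal/mol below that of the hydrogen member.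

Now the transition states. The bond orders are of Wiberg's kind, in the IAO basis and the charges are IAO charges, at B3LYP-D3(BJ)/def2-SVP. The transition state is early in both members. Next come the two new bonds, C2-C1 and C6-C5, and the atoms they join. The two members are about the same in the mean share of their change in bond order that the two forming bonds have made, the charge on C2, the charge on C6, the charge on C5 and the synchronicity, all at the transition state. C1 carries the new group. Its charge is the one to look at. The charge on C1 at the transition state of the hydrogen member, -0.18 e, is more negative than that at the transition state of the oxazol-2-yl member, -0.06 e.

The step ends at the bridged adduct in both members. For the energy of the whole step, the reaction energy in electronic energy between the separate, relaxed molecules of the two sides at ωB97M-V/def2-TZVP//B3LYP-D3(BJ)/def2-SVP in the gas phase for the oxazol-2-yl member, -44.4 kcal/mol, is lower than that for the hydrogen member, -39.2 kcal/mol. A last check on the barriers: the barrier in electronic energy above the separated molecules at B3LYP-D3(BJ)/def2-SVP in the gas phase for the hydrogen member, 19.6 kcal/mol, is higher than that for the oxazol-2-yl member, 16.8 kcal/mol.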